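The groups at the reacting atoms can be read directly from the reaction as drawn, `C[C:4](=[CH2:7])[CH-:6][N+:8]#[C:9]c1ccc(C(F)(F)F)cc1>>C[C:4]1=[CH:6][N:8]=[C:9](c2ccc(C(F)(F)F)cc2)[CH2:7]1`. As drawn, from left to right, this step is a 1,5-electrocyclisation of a C-vinyl nitrile ylide.

In the reactant, `[CH2:7]=[C:4](C)[CH-:6][N+:8]#[C:9]c1ccc(C(F)(F)F)cc1`, C9 carries a phenyl ring with a trifluoromethyl group in the para position, and a triple bond joins C9 to N8. N8 bears the formal positive charge and is bonded to C6, a carbon with one hydrogen and the formal negative charge. C6 is bonded in turn to C4, which carries a methyl group and is joined by a double bond to C7, a methylene end with two hydrogens. The five reacting atoms thus form an open chain, C9, N8, C6, C4, C7, with C9 and C7 at its two ends. The phenyl ring on C9 and the methyl group on C4 stand outside this chain, and the reactant holds no ring other than the phenyl ring.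

The new bond is C9-C7, which joins the two ends of the chain. C4-C7 drops to a single bond, and C6-C4 rises to a double bond. C9-N8, a triple bond as drawn in the reactant, is a double bond as drawn in the product. The product, `C[C:4]1=[CH:6][N:8]=[C:9](c2ccc(C(F)(F)F)cc2)[CH2:7]1`, carries no formal charges and holds a new five-membered ring of C4, C6, N8, C9 and C7, in which C9 bears the phenyl ring, C7 bears two hydrogens, C4 bears the methyl group and C6 bears one hydrogen.

Barriers from the reactant at its lowest located minimum, in electronic energy, in the gas phase, on geometries optimised at B3LYP-D3(BJ)/def2-SVP. -2.9 kcal/mol: by so much this step's barrier moves from M06-2X/def2-TZVP, 13.6 kcal/mol, to ωB97M-V/def2-TZVP, 10.7 kcal/mol. The 65 steps of its class computed alike show -2.8 kcal/mol in the median for that change, eight of ten between -3.2 kcal/mol and -2.6 kcal/mol: this step lies inside that span. A next step of this class computed alike: its barrier at M06-2X/def2-TZVP plus the class's median, give or take 0.4 kcal/mol, is what to expect at ωB97M-V/def2-TZVP: it held in eight of ten or more of these steps. On this step itself 13.6 kcal/mol with the median added gives 10.8 kcal/mol, 0.1 kcal/mol from the 10.7 kcal/mol at ωB97M-V/def2-TZVP: within that allowance; with nothing added the two barriers lie 2.9 kcal/mol apart; this step is one of the 65 steps counted.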